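`COc1cccc([C:8]2=[C:9](C#N)[C@H:2]3O[C@@H:3]2[CH:4]=[CH:6]3)c1`

Which bonds change when this bridged ether comes apart, and what does it give off?

Begin with the groups on the atoms as drawn. C8 bears a methoxyphenyl group, its methoxy group meta to the point of attachment, and C9 bears a cyano group; C8 and C9 share a double bond. Next to them stand C3 and C2, the two bridgehead carbons, each with one hydrogen and each bonded to the ring oxygen, which links them as a one-atom bridge. The third bridge is made of C4 and C6, joined by a second double bond, each with one hydrogen and no other group. C3 is bonded to C8 and C4, and C2 is bonded to C9 and C6. Here is the step as drawn: `COc1cccc([C:8]2=[C:9](C#N)[C@H:2]3O[C@@H:3]2[CH:4]=[CH:6]3)c1>>COc1cccc(-[c:8]2[c:9](C#N)[cH:2]o[cH:3]2)c1.[CH:6]#[CH:4]`. The step drawn here, read from left to right, is a retro-Diels-Alder loss of an alkyne from a 7-oxanorbornadiene to a furan.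

Two bonds break: C2-C6 and C3-C4. These are the two single bonds that tie the bridge without substituents to the bridgeheads. C4 and C6 are then bonded only to each other and to their hydrogens, and C4-C6 rises to a triple bond: this fragment leaves as acetylene. In the remaining framework, C2-C9 rises to a double bond, C8-C3 rises to a double bond, and C9-C8 drops to a single bond. What is new in the other product is a five-membered furan ring made of the oxygen, C2, C9, C8 and C3. The methoxyphenyl group stays on C8, the cyano group stays on C9, and C2 and C3 each keep their hydrogen.

B3LYP-D3(BJ)/def2-SVP, gas phase, for energies, geometries and harmonic frequencies alike; in this class one molecule passes through the saddle point, and both barriers count from the reactant at its lowest located minimum. Added here is the change in zero-point energy, the energy that a molecule's vibrations keep even at absolute zero. 39.9 kcal/mol in electronic energy, 36.5 kcal/mol with zero-point energy: a correction of -3.4 kcal/mol. 196 reactions of the class are counted: their median correction is -2.9 kcal/mol, and four of five run from -3.4 kcal/mol to -2.3 kcal/mol. Taking 2.9 kcal/mol off the electronic barrier of each of these reactions gave the one with zero-point energy to within 0.6 kcal/mol in at least four cases in five: the margin to keep. 39.9 kcal/mol less 2.9 kcal/mol leaves 37.0 kcal/mol; computed: 36.5 kcal/mol; the gap, 0.5 kcal/mol, lies inside the margin.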